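Let us begin with what the drawing hands us. On the board stand `C1CC1/[CH:1]=[CH:5]/[CH:6]=[CH2:2]` and `N#C[C:4]#[CH:8]`. On one side a chain of four carbons runs C1, C5, C6, C2, with double bonds at C5-C1 and C2-C6. The cyclopropyl group sits on C1, and C2 is a methylene end with no group on it. The other molecule has a triple bond between C4 and C8; the cyano group sits on C4, and C8 bears a hydrogen.

Each end of the chain can meet each end of the alkyne, and that gives us a fork with two branches. The ortho path is `C1CC1/[CH:1]=[CH:5]/[CH:6]=[CH2:2].N#C[C:4]#[CH:8]>>N#C[C:4]1=[CH:8][CH2:2][CH:6]=[CH:5][C@@H:1]1C1CC1`: C2-C8 forms and C1-C4 forms, and the carbons bearing the cyclopropyl group and the cyano group end up bonded to each other. The meta path is `C1CC1/[CH:1]=[CH:5]/[CH:6]=[CH2:2].N#C[C:4]#[CH:8]>>N#C[C:4]1=[CH:8][C@@H:1](C2CC2)[CH:5]=[CH:6][CH2:2]1`: C2-C4 forms and C1-C8 forms, and C8 stands between the two carbons bearing those groups. Either way a six-membered ring closes. In both products C5-C1 drops to a single bond, C2-C6 drops to a single bond, C4-C8 drops to a double bond, and C6-C5 rises to a double bond.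

What should we look for before any energy goes on the board? The forecaster reasoned that the cyclopropyl group would be a good electron donor through its bent bonds. The chain's highest occupied orbital should have its largest coefficient on C2. The alkyne's lowest unoccupied orbital should have its largest coefficient on C8. The forecaster reasoned that matching the large coefficients would pair C2 with C8 and C1 with C4. The forecaster reasoned that the meta path would mismatch the coefficients and have a raised barrier. The forecaster expected that the ortho path would have the lower barrier.

For the energies on this board, unless something else is named, barriers are counted from the separated molecules and given in electronic energy, in the gas phase, at ωB97M-V/def2-TZVP//B3LYP-D3(BJ)/def2-SVP. The blind forecast that the ortho path would have the lower barrier does not hold: the barrier in electronic energy above the separated molecules at ωB97M-V/def2-TZVP//B3LYP-D3(BJ)/def2-SVP in the gas phase on the meta path, 18.4 kcal/mol, and that on the ortho path, 18.2 kcal/mol, are about the same.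

Now we walk along each path to its saddle point. For the language of what comes next, by bond order is meant the Wiberg bond order in the IAO basis, by charge the IAO charge, at B3LYP-D3(BJ)/def2-SVP. At each transition state the reacting atoms form a ring of six atoms. We take the ortho transition state to begin with and read its two new bonds. C2-C8 at the ortho transition state, 2.06 Å, is shorter than C1-C4, 2.71 Å, and at the ortho transition state, C1-C4 is less advanced than C2-C8. The meta transition state has its own pair of distances, with the alkyne turned end for end. C2-C4 at the meta transition state, 2.41 Å, is longer than C1-C8, 2.17 Å.

We now put the two saddle points on one scale. The barrier in electronic energy above the separated molecules at ωB97M-V/def2-TZVP//B3LYP-D3(BJ)/def2-SVP in the gas phase of the ortho path and that of the meta path lie 0.2 kcal/mol apart, which counts as about the same. The ortho path and the meta path lie too close to name a winner.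

What sets the two transition states apart? As for where they lie along the two paths, the transition state is early in both paths. The alkyne carbons come next. The calculation places a charge of -0.14 e on C8 at the ortho transition state and a charge of -0.11 e on C4. On the other path it places a charge of -0.15 e on C8 at the meta transition state and a charge of -0.09 e on C4. Turning to the two ends of the chain, the two paths are about the same in the charge on C2 and the charge on C1, all at the transition state.

Now the two products. The reaction energy in electronic energy between the separate, relaxed molecules of the two sides at ωB97M-V/def2-TZVP//B3LYP-D3(BJ)/def2-SVP in the gas phase on the meta path, -66.2 kcal/mol, and that on the ortho path, -66.6 kcal/mol, are about the same.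

One more pair of barriers belongs on the board, from the level that gave us the geometries. The barrier in electronic energy above the separated molecules at B3LYP-D3(BJ)/def2-SVP in the gas phase on the meta path, 13.3 kcal/mol, is higher than that on the ortho path, 10.8 kcal/mol.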